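In `O=[C:1]=[C:3](F)F.C[C:5]#[C:6]C#N>>C[C:5]1=[C:6](C#N)[C:1](=O)[C:3]1(F)F` the bonds that have to be made are C3-C5 and C1-C6. None of the bonds as drawn has to break: C3-C1 drops to a single bond, and C6-C5 is drawn triple in the reactant and double in the product. The other reaction, `O=[C:1]=[C:3](F)F.C[C:5]#[C:6]C(F)F>>C[C:5]1=[C:6](C(F)F)[C:1](=O)[C:3]1(F)F`, differs in one group: the cyano group on C6 gives way to a difluoromethyl group. C6 is an atom that gains a bond, and the varied group stands directly on it. The two fluorines on C3, the oxygen on C1 and the methyl group on C5 are common to both members.

A careful reader has to know a few things here. Does one group on C6 alter the barrier, and by how much? Does it act on C1-C6 alone, or does C3-C5 differ as well? And where does each path end?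

Start with the energy. Unless something else is named, an energy here is an electronic energy at ωB97M-V/def2-TZVP on geometries from B3LYP-D3(BJ)/def2-SVP in the gas phase and a barrier is counted from the complex of the two partners. In the calculation, from the cyano member to the difluoromethyl member the barrier in electronic energy above the complex of the two partners at ωB97M-V/def2-TZVP//B3LYP-D3(BJ)/def2-SVP in the gas phase goes down by 5.3 kcal/mol, from 16.1 kcal/mol to 10.8 kcal/mol.

Two barriers say nothing yet about the structures at the top of the path, and those have to be looked at one bond at a time. The varied group sits on C6. The bond to ask about now is C1-C6: how long is it at each transition state? C1-C6 at the transition state of the difluoromethyl member, 1.98 Å, is longer than that bond at the transition state of the cyano member, 1.92 Å. What, then, of C3-C5, between two atoms that carry no varied group? C3-C5 at the transition state of the cyano member, 2.71 Å, is shorter than that bond at the transition state of the difluoromethyl member, 2.83 Å.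

Distances alone leave open how much bonding each contact already has, and that needs a second measure. Here bond orders are Wiberg bond orders in the IAO basis, at B3LYP-D3(BJ)/def2-SVP. Which new bond has come further in each member? At the transition state of the cyano member, C1-C6 is further along than C3-C5, and at the transition state of the difluoromethyl member, C3-C5 is less advanced than C1-C6. How far is that in figures? C1-C6 stands at 38% of its change in bond order at the transition state of the cyano member, and C3-C5 stands at 13% of its change in bond order. C1-C6 stands at 33% of its change in bond order at the transition state of the difluoromethyl member, and C3-C5 stands at 8% of its change in bond order. Where do these structures stand on the path from the complex to the product? The transition state is early in both members.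

One end of the path remains: the product, `C[C:5]1=[C:6](C#N)[C:1](=O)[C:3]1(F)F` for the cyano member and `C[C:5]1=[C:6](C(F)F)[C:1](=O)[C:3]1(F)F` for the difluoromethyl member, with C1, C3, C5 and C6 joined in a ring. How much energy separates the two ends of each path? The reaction energy in electronic energy between the minima at the two ends of the path at ωB97M-V/def2-TZVP//B3LYP-D3(BJ)/def2-SVP in the gas phase for the cyano member, -68.0 kcal/mol, is higher than that for the difluoromethyl member, -70.5 kcal/mol.

Does the C1-C6 distance at the transition state go along with the barrier in this pair?

In this pair the lower barrier in electronic energy above the complex of the two partners at ωB97M-V/def2-TZVP//B3LYP-D3(BJ)/def2-SVP in the gas phase goes with the longer C1-C6 distance at the transition state.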